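The bonds that have to be made and broken can be read off the drawn reaction `C[NH:4]/[CH:1]=[C:9](/N)[C:2]#N>>C[NH:4][C:2]#N.N[C:9]#[CH:1]`. In this step a carbon-nitrogen bond forms, a carbon-carbon bond breaks, a carbon-nitrogen bond breaks and a carbon-carbon double bond becomes a triple bond; the steps of its class, steps that start from one molecule, taken from a public data set and computed anew, all share this pattern of bonds between the same elements. The sorting looks at the changing bonds and at which of them share an atom, at nothing beyond in the molecule; the members hold up to 10 non-hydrogen atoms.

N4-C2 is the bond to be made, between two atoms that are not joined in the reactant; C9-C2 and N4-C1 are the bonds to be broken, and both belong to the two carbons of the double bond. The reactant `C[NH:4]/[CH:1]=[C:9](/N)[C:2]#N` is one molecule built on the double bond between C1 and C9. C1 bears one hydrogen and the nitrogen N4 of a methylamino group, and N4 itself carries the methyl group and one hydrogen. C9 bears an amino group and the cyano group, whose carbon is C2. As drawn, N4 and C2 stand on the same side of the double bond, and the amino group stands on the side opposite N4. N4 and C2 are separated by C1 and C9 along the chain, and at the saddle point these four reacting atoms form a ring of four atoms. Two molecules come out of the step. In `C[NH:4][C:2]#N` the new bond is N4-C2, and N4 now bears the cyano carbon where it bore C1. In `N[C:9]#[CH:1]` the double bond of the reactant has become a triple bond between C9 and C1, and these two carbons now bear the amino group and one hydrogen.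

Both barriers count from the minimum at the reactant end of the path, at B3LYP-D3(BJ)/def2-SVP, with geometries and harmonic frequencies of that level, as an ideal gas at 298.15 K and 1 atm; in this class one molecule passes through the saddle point. Three terms lead from the electronic barrier to the free energy of activation: zero-point energy, thermal enthalpy, and minus the temperature times the entropy, each as a change. -2.0 kcal/mol: that is the correction of this step, whose barrier is 87.0 kcal/mol in electronic energy and 85.0 kcal/mol in free energy. Counted over 50 of the class's steps, the correction has a median of -2.6 kcal/mol; the middle four fifths reach from -4.0 kcal/mol to -1.3 kcal/mol; the step told here lies inside that range. With only the electronic barrier of a further step in hand: take off 2.6 kcal/mol, keep 1.4 kcal/mol as margin; at least four of five counted steps lay inside. Here: 87.0 kcal/mol less 2.6 kcal/mol leaves 84.4 kcal/mol, against 85.0 kcal/mol computed: 0.6 kcal/mol apart, inside the margin.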